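The bonds to make come from `CO[C:6]1=[CH:9][CH:7]=[CH:8]C1` meeting `c1coc([CH:1]=[O:4])n1`: C1 and O4 of the second molecule each have to end up bonded to a ring carbon of the first, and the two ring carbons on offer are C6 and C8. C6 carries the methoxy group, C8 carries a hydrogen, and the ring methylene joins them. C1 carries the oxazole ring. No bond has to break outright. C1-O4 drops to a single bond, C6-C9 drops to a single bond, C7-C8 drops to a single bond, and C7-C9 rises to a double bond, in every path.

The fork lies in which end goes where. In the ortho pairing, C6-C1 forms and C8-O4 forms. In the meta pairing, C8-C1 forms and C6-O4 forms. Each pairing goes by two names, endo and exo, which makes four paths with four products: exo ortho gives `CO[C@@:6]12[CH:9]=[CH:7][C@@H:8](C1)[O:4][C@H:1]2c1ncco1`, endo meta gives `CO[C@:6]12[CH:9]=[CH:7][C@H:8](C1)[C@@H:1](c1ncco1)[O:4]2`, exo meta gives `CO[C@:6]12[CH:9]=[CH:7][C@H:8](C1)[C@H:1](c1ncco1)[O:4]2`, and endo ortho gives `CO[C@:6]12[CH:9]=[CH:7][C@H:8](C1)[O:4][C@H:1]2c1ncco1`. In every product C6 and C8 are tied by three bridges: the methylene carbon, the carbons C7 and C9 now holding the double bond, and the atoms C1 and O4. At each transition state the reacting atoms form a ring of six atoms.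

Open questions for these notes: where do the new bonds stand at each saddle point? How high is each saddle point? Does the pairing matter for that height, and does endo or exo matter? What goes along with the barrier across the four?

By bond order is meant the Wiberg bond order in the IAO basis, by charge the IAO charge, at B3LYP-D3(BJ)/def2-SVP.

Start with the ortho pairing, where the optimised structure has lengths of 2.11 Å for C6-C1 and 1.85 Å for C8-O4 at the transition state of the exo ortho path. Its endo partner shows lengths of 2.08 Å for C6-C1 and 1.85 Å for C8-O4 at the transition state of the endo ortho path.

Now the meta pairing. Which of its two new bonds has come further? The endo partner has lengths of 1.92 Å for C8-C1 and 2.13 Å for C6-O4 at the transition state of the endo meta path, and C8-C1 is further along than C6-O4 at the transition state of the endo meta path. The exo partner comes with lengths of 1.97 Å for C8-C1 and 2.13 Å for C6-O4 at the transition state of the exo meta path, and C8-C1 is further along than C6-O4 at the transition state of the exo meta path. And where along each path does the saddle point stand? In the calculation, the transition state is central in all four paths.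

Time for the heights. What follows is electronic energy at ωB97M-V/def2-TZVP on geometries from B3LYP-D3(BJ)/def2-SVP in the gas phase, with each barrier counted from the separated molecules, wherever nothing else is named. How high is each saddle point, then? Computed, in rising order of the barrier in electronic energy above the separated molecules at ωB97M-V/def2-TZVP//B3LYP-D3(BJ)/def2-SVP in the gas phase: the endo meta path, 9.9 kcal/mol, and the exo meta path, 10.3 kcal/mol, about the same; the endo ortho path, 18.5 kcal/mol, and the exo ortho path, 19.3 kcal/mol, about the same.

Within the meta pairing, the barrier in electronic energy above the separated molecules at ωB97M-V/def2-TZVP//B3LYP-D3(BJ)/def2-SVP in the gas phase of the exo meta path and that of the endo meta path lie 0.4 kcal/mol apart, which counts as about the same. The endo meta path and the exo meta path lie too close to name a winner. Then the ortho paths, each set beside the endo meta path. The barrier in electronic energy above the separated molecules at ωB97M-V/def2-TZVP//B3LYP-D3(BJ)/def2-SVP in the gas phase of the exo ortho path lies 9.4 kcal/mol above that of the endo meta path. The barrier in electronic energy above the separated molecules at ωB97M-V/def2-TZVP//B3LYP-D3(BJ)/def2-SVP in the gas phase of the endo ortho path lies 8.6 kcal/mol above that of the endo meta path.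

What do the saddle points look like in charge? The ring carbons come in a moment of their own: the exo ortho structure has C6 with a charge of 0.21 e at the transition state of the exo ortho path and C8 with a charge of 0.02 e, and the endo meta structure has C8 with a charge of -0.14 e at the transition state of the endo meta path and C6 with a charge of 0.33 e.

Now the two atoms of the second molecule, one at a time. How much charge sits on C1? In rising order of the charge on C1 at the transition state: the endo ortho path, 0.06 e, and the exo ortho path, 0.06 e, about the same; the endo meta path, 0.13 e, and the exo meta path, 0.13 e, about the same. Does the charge on C1 at the transition state go along with the barrier here?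

Among the four paths, in every pair that differs in both, the lower barrier in electronic energy above the separated molecules at ωB97M-V/def2-TZVP//B3LYP-D3(BJ)/def2-SVP in the gas phase goes with the more positive charge on C1 at the transition state.

And how much charge sits on O4? In rising order of the charge on O4 at the transition state: the endo meta path, -0.52 e, and the exo meta path, -0.51 e, about the same; the endo ortho path, -0.42 e, and the exo ortho path, -0.42 e, about the same. Does the charge on O4 at the transition state go along with the barrier here?

Among the four paths, in every pair that differs in both, the lower barrier in electronic energy above the separated molecules at ωB97M-V/def2-TZVP//B3LYP-D3(BJ)/def2-SVP in the gas phase goes with the more negative charge on O4 at the transition state.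

Now the product side: in rising order of the reaction energy in electronic energy between the separate, relaxed molecules of the two sides at ωB97M-V/def2-TZVP//B3LYP-D3(BJ)/def2-SVP in the gas phase: the exo meta path, -15.7 kcal/mol, and the endo meta path, -15.1 kcal/mol, about the same; the exo ortho path, -9.4 kcal/mol; the endo ortho path, -8.0 kcal/mol. Does the reaction energy go along with the barrier here?

Among the four paths, in every pair that differs in both, the lower barrier in electronic energy above the separated molecules at ωB97M-V/def2-TZVP//B3LYP-D3(BJ)/def2-SVP in the gas phase goes with the lower reaction energy between the separate, relaxed molecules of the two sides.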